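`C[C:8]#[N+:9][N-:5]/[C:1](C)=[C:3](/F)[CH3:6]`

You have one bond to make, H6-C8, and one to break, H6-C6; read them off the reaction as drawn: `C[C:8]#[N+:9][N-:5]/[C:1](C)=[C:3](/F)[CH3:6]>>C/[CH:8]=[N:9]/[N:5]=[C:1](/C)[C:3](F)=[CH2:6]`. The step drawn here, read from left to right, is a [1,6] shift of hydrogen from a methyl group, cis to the dipole on the far carbon of the vinyl group, to the nitrile carbon of an N-vinyl nitrile imine, giving an azine. This shift is one of two rival steps of this nitrile imine, and this calculation does not show it to beat the other, ring closure to a 4H-pyrazole. What do you start from? On the left stands `C[C:8]#[N+:9][N-:5]/[C:1](C)=[C:3](\[CH3:6])F`, a neutral molecule with two formal charges, plus on N9 and minus on N5. C8 carries a methyl group and is triple-bonded to N9. N5 is joined to C1, which carries a second methyl group and is double-bonded to C3. C3 carries the fluorine and the methyl group whose carbon is C6. What do you end with? On the right stands `[CH2:6]=[C:3](F)/[C:1](C)=[N:5]\[N:9]=[CH:8]\C`, and its formal charges are gone. H6 has passed from C6 to C8, and C8 now holds the former H6 beside its methyl group. C6 is a methylene end. Where do the double bonds stand? C6-C3 rises to a double bond, C1-N5 rises to a double bond, and C3-C1 drops to a single bond. N9-C8, triple on the left, is drawn double on the right. The geometries come from B3LYP-D3(BJ)/def2-SVP and stay the same at both levels; electronic energies in the gas phase are used throughout; each reaction energy is taken between the reactant and the product, each at its lowest located minimum. From B3LYP-D3(BJ)/def2-SVP to B3LYP-D3(BJ)/def2-TZVP this step's reaction energy goes from -19.3 kcal/mol to -20.6 kcal/mol; that is a shift of -1.3 kcal/mol. Over 99 counted steps of this class, the shift has a median of -1.4 kcal/mol, eight of ten from -1.9 kcal/mol to -0.7 kcal/mol; this step is not among those counted; it lies inside that span. As to a further step of the class, the estimate of the reaction energy at B3LYP-D3(BJ)/def2-TZVP is the value at B3LYP-D3(BJ)/def2-SVP less 1.4 kcal/mol; 0.7 kcal/mol is the margin (how far that span reaches from its median); the margin is on the shift between the two levels alone, not on how accurate either level is. On this step: -19.3 kcal/mol less 1.4 kcal/mol gives -20.7 kcal/mol, against -20.6 kcal/mol at B3LYP-D3(BJ)/def2-TZVP; the difference, 0.1 kcal/mol, is inside the margin; if the 1.4 kcal/mol is left out, the gap comes to 1.3 kcal/mol.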